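`C[Si](C)(C)c1ccc[c:9]([O:2][C:1](C)=[S:3])c1`

Let us start with what stands on the board. C9 is a carbon of a benzene ring, and the same ring carries a trimethylsilyl group meta to C9. C9 holds O2, and O2 is bonded to C1. C1 carries a methyl group and a double bond to S3. We write the step out in full: `C[Si](C)(C)c1ccc[c:9]([O:2][C:1](C)=[S:3])c1>>C[Si](C)(C)c1ccc[c:9]([S:3][C:1](C)=[O:2])c1`. The step drawn here, read from left to right, is a 1,3 shift of an aryl group from oxygen to sulfur in O-aryl thiono compounds. Reading across the arrow, C9-O2 breaks and C9-S3 forms, while O2-C1 rises to a double bond and C1-S3 drops to a single bond.

How high is the barrier for this step? And when we quote one number for it, which kind of energy are we using, and from which zero are we counting? We fix a convention to begin with: unless something else is named, barriers are counted from the reactant at its lowest located minimum and given in electronic energy, in the gas phase, at ωB97M-V/def2-TZVP//B3LYP-D3(BJ)/def2-SVP. Counted in that way, the calculation finds a barrier that comes to 43.9 kcal/mol in electronic energy above the reactant at its lowest located minimum at ωB97M-V/def2-TZVP//B3LYP-D3(BJ)/def2-SVP in the gas phase.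

Now we walk through the kinds of energy, one at a time. The next entry on our list is a barrier that comes to 42.1 kcal/mol in electronic energy with zero-point energy above the reactant at its lowest located minimum at ωB97M-V/def2-TZVP//B3LYP-D3(BJ)/def2-SVP in the gas phase. Then comes a barrier that comes to 42.1 kcal/mol in enthalpy above the reactant at its lowest located minimum at ωB97M-V/def2-TZVP//B3LYP-D3(BJ)/def2-SVP in the gas phase.

The next kind of energy gives the activation quantity that transition state theory places in the rate constant: the gap between the saddle point and the starting state. For this saddle point we write down a barrier that comes to 42.1 kcal/mol in free energy (harmonic, 1 atm) above the reactant at its lowest located minimum at ωB97M-V/def2-TZVP//B3LYP-D3(BJ)/def2-SVP in the gas phase. The low modes can be handled another way, and that brings a barrier that comes to 42.0 kcal/mol in free energy (low modes after Grimme, 1 atm) above the reactant at its lowest located minimum at ωB97M-V/def2-TZVP//B3LYP-D3(BJ)/def2-SVP in the gas phase.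

The standard state is the next thing to change. The harmonic route then has a barrier that comes to 42.1 kcal/mol in free energy (harmonic, 1 M) above the reactant at its lowest located minimum at ωB97M-V/def2-TZVP//B3LYP-D3(BJ)/def2-SVP in the gas phase. The other route has a barrier that comes to 42.0 kcal/mol in free energy (low modes after Grimme, 1 M) above the reactant at its lowest located minimum at ωB97M-V/def2-TZVP//B3LYP-D3(BJ)/def2-SVP in the gas phase.

From where do we count? This step has one molecule on the left, and its lowest minimum has been our zero so far. The minimum at the reactant end of the path is a starting point of its own, and from there we have a barrier that comes to 44.0 kcal/mol in electronic energy above the minimum at the reactant end of the path at ωB97M-V/def2-TZVP//B3LYP-D3(BJ)/def2-SVP in the gas phase.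

Where does the step lead? The geometry level has a -11.0 kcal/mol reaction energy in electronic energy between the minima at the two ends of the path at B3LYP-D3(BJ)/def2-SVP in the gas phase. The path ends with a -11.9 kcal/mol reaction energy in electronic energy between the minima at the two ends of the path at ωB97M-V/def2-TZVP//B3LYP-D3(BJ)/def2-SVP in the gas phase.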